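How close can someone get to the barrier and the transition state of this step from the structures alone?

Start with what the forecaster could see: the drawn step, the bonds that change, the level, the medium and the question asked. It could see no number from the calculation. The step is this one: `C[C:9]#[C:4]C.C[B:6](Br)[Br:7]>>C/[C:9](=[C:4](\C)[Br:7])[B:6](C)Br`. The step drawn here, read from left to right, is a haloboration of an alkyne, boron and the halogen adding to one side over four centres. Partner A is `C[C:9]#[C:4]C`, which bears C4 and C9, and partner B is `C[B:6](Br)[Br:7]`, which bears B6 and Br7.

Read the drawing slowly. B6 carries a methyl group and two bromines, Br7 among them. C4 and C9 are joined by the triple bond, and each of them carries a methyl group. C9-B6 forms, C4-Br7 forms and B6-Br7 breaks, so Br7 moves from boron to C4.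

Now the reasoning from those structures. The forecaster reasoned that the empty p orbital on B6 would accept electron density from the triple bond. The forecaster expected boron to engage the triple bond and Br7 to swing over to C4 only then. At the transition state, B6-Br7 should be clearly lengthened but unbroken. The forecaster pictured C4-Br7 as still long at that point. The forecaster judged the transition state to be central, since the bromine transfer should stand midway. The forecaster reasoned that the methyl group on B6 would lessen its Lewis acidity and make the attack less favorable. The forecaster reasoned that the barrier would combine an electronic part with an entropy cost for bringing two molecules into one tight arrangement.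

Let us go through the calculation in a sensible sequence: geometry, then the progress of the bonds, then charges and orbitals, and energies at the close. The optimised saddle point carries a single imaginary frequency of 178i cm-1. Boron's new bond to carbon comes out with C9-B6 measuring 1.68 Å at the transition state, and beside it stands C9-B6 measuring 1.57 Å at the product end of the path.

Take the bromine next, one bond at a time. On the carbon side, the path arrives at C4-Br7 measuring 1.94 Å. Going back along the path, we meet C4-Br7 measuring 2.67 Å at the transition state. The forecast of 2.60 Å for C4-Br7 was 0.07 Å too short, which counts as a hit.

The bond that breaks has its own pair of values. The path opens with B6-Br7 measuring 1.93 Å at the reactant end of the path, and then comes B6-Br7 measuring 2.13 Å at the transition state. The forecast of 2.30 Å for B6-Br7 was 0.17 Å too long.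

Distances alone leave one question open, and it needs a convention: by bond order is meant the Wiberg bond order in the IAO basis, by charge the IAO charge, at B3LYP-D3(BJ)/def2-SVP. How far has each bond come? C9-B6 stands at 71% of its change in bond order at the transition state, C4-Br7 stands at 20% of its change in bond order, and B6-Br7 stands at 36% of its change in bond order. On average the three forming and breaking bonds stand at 42% of their change in bond order. The blind forecast that the transition state would be central holds: the saddle point is central.

Look closer at the same structure. The bond order of C4-Br7 at the transition state, 0.19, is smaller than that of C9-B6, 0.69. Beside these stand a B6-Br7 bond order of 0.80 at the transition state and a C9-C4 bond order of 2.09. At the transition state, C4-Br7 is less advanced than C9-B6, and at the transition state, C9-B6 is further along than B6-Br7. The imaginary mode gives a further view of the motion: C4-Br7 makes up 73% of the stretching of the three forming and breaking bonds in the imaginary mode, C9-B6 makes up 14% of the stretching of the three forming and breaking bonds in the imaginary mode, and B6-Br7 makes up 12% of the stretching of the three forming and breaking bonds in the imaginary mode.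

Charge is the next thing to follow. Partner A has given up 0.38 e of charge at the transition state, and partner B has taken up 0.38 e of charge at the transition state. On C4 the path opens with a charge of -0.06 e on C4 at the reactant end of the path and comes to a charge of 0.19 e on C4 at the transition state. On Br7 it opens with a charge of -0.03 e on Br7 at the reactant end of the path and comes to a charge of -0.19 e on Br7 at the transition state.

The orbitals of the separate partners belong here too. Partner A has the HOMO of partner A at -6.8 eV at B3LYP-D3(BJ)/def2-SVP, and partner B has the LUMO of partner B at -1.6 eV at B3LYP-D3(BJ)/def2-SVP. The gap from the HOMO of partner A to the LUMO of partner B at B3LYP-D3(BJ)/def2-SVP, 5.2 eV, is smaller than the gap from the HOMO of partner B to the LUMO of partner A at B3LYP-D3(BJ)/def2-SVP, 9.3 eV.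

That leaves the energies, and they need their terms stated plainly. The level is B3LYP-D3(BJ)/def2-TZVP//B3LYP-D3(BJ)/def2-SVP in the gas phase and the energies are given in free energy (low modes after Grimme, 1 M), unless something else is named; a barrier is counted from the separated molecules. For the step as a whole, the calculation gives a -1.6 kcal/mol reaction energy in free energy (low modes after Grimme, 1 M) between the separate, relaxed molecules of the two sides at B3LYP-D3(BJ)/def2-TZVP//B3LYP-D3(BJ)/def2-SVP in the gas phase.

A word on the surrounding medium comes before the barrier itself. Going from the gas phase to the SMD (solvation model based on density) continuum model of acetonitrile at B3LYP-D3(BJ)/def2-SVP, in electronic energy, lowers the barrier, counted from the separated molecules, by 3.1 kcal/mol. Going from the gas phase to the SMD (solvation model based on density) continuum model of toluene at B3LYP-D3(BJ)/def2-SVP, in electronic energy, moves the barrier, counted from the separated molecules, by 0.8 kcal/mol, which counts as about the same.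

Now the climb itself: on the geometries optimised at B3LYP-D3(BJ)/def2-SVP, the saddle point's and those of the minima on both sides, the barrier in free energy (low modes after Grimme, 1 M) above the separated molecules in the gas phase comes to 18.5 kcal/mol at B3LYP-D3(BJ)/def2-SVP, 24.6 kcal/mol at B3LYP/6-31G(d), 20.6 kcal/mol at ωB97M-V/def2-TZVP, 23.1 kcal/mol at ωB97X-D/def2-TZVP and 20.4 kcal/mol at B3LYP-D3(BJ)/def2-TZVP. The blind forecast of 27.0 kcal/mol for the barrier in free energy (low modes after Grimme, 1 M) above the separated molecules at B3LYP-D3(BJ)/def2-TZVP//B3LYP-D3(BJ)/def2-SVP in the gas phase was 6.6 kcal/mol too high.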